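`COC[N:2]=[N+:7]=[N-:3].CC[C:9](C)=[CH2:5]`

Five atoms make up the ring in which the bonds change: N2, N7 and N3 from the azide, C5 and C9 from the alkene. The azide is `COC[N:2]=[N+:7]=[N-:3]`, a chain of three nitrogen atoms attached to a methoxymethyl group. That group reaches the chain through its methylene carbon, and its oxygen carries a methyl group. N2 is the nitrogen bonded to the methoxymethyl group, N7 is the central nitrogen with the formal positive charge, and N3 is the terminal nitrogen with the formal negative charge. As drawn, N2 and N7 share a double bond, and so do N7 and N3. The alkene is `[CH2:5]=[C:9](C)CC`, with its double bond between C5 and C9. C5 is a methylene end, bearing two hydrogens. C9 is the substituted end, bearing a methyl group and an ethyl group and having no hydrogen. In this step the azide adds across the alkene through its two outer nitrogens: the new bond N2-C5 forms, the new bond N3-C9 forms, N2-N7 drops to a single bond, and C5-C9 drops to a single bond. N7-N3 is drawn as a double bond in the azide and in the product alike. The product is `CC[C@@:9]1(C)[CH2:5][N:2](COC)[N:7]=[N:3]1`, a neutral five-membered triazoline ring that runs from N2 through N7, N3, C9 and C5 back to N2. The methoxymethyl group ends up on N2, now a ring nitrogen bonded to N7 and C5, with its oxygen outside the ring. C5 is the ring methylene between N2 and C9. The methyl and ethyl groups both end up on C9, the ring carbon bonded to N3 and C5. With four different substituents, C9 is a stereocentre, drawn with one defined configuration.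

A card of this reaction's class is counted over 46 reactions that we have computed ourselves, each with a path that joins its two ends; each is, as drawn, a 1,3-dipolar cycloaddition of an azide to an alkene; all of them are computed here along the path that bonds the substituted carbon of the alkene to the terminal nitrogen of the azide, and pair an azide with a 1,1-disubstituted alkene. The level is ωB97M-V/def2-TZVP//B3LYP-D3(BJ)/def2-SVP in the gas phase, the energies are electronic, and a barrier counts from the separated molecules. Eight of ten barriers of the card lie between 15.7 kcal/mol and 22.0 kcal/mol; the median is 19.2 kcal/mol. The card's test on itself: each member is left out in turn and given the median of the others; the mean absolute error is 2.5 kcal/mol, and 33% of the estimates lie within two kcal/mol. Made without this reaction, the estimate is 19.2 kcal/mol. The barrier from the calculation itself is 21.9 kcal/mol. Among the card's barriers this one lies at the upper edge of the span that holds eight of ten. At 2.7 kcal/mol too low, the estimate's miss is about as large as the card's mean error of 2.5 kcal/mol. At the saddle point, N2-C5 measures 2.02 Å to 2.18 Å in eight of ten of the card's reactions, 2.12 Å by the card's estimate and 2.16 Å in the calculation; N3-C9 measures 2.14 Å to 2.28 Å in eight of ten of the card's reactions, 2.19 Å by the card's estimate and 2.16 Å in the calculation. Judged by how far the bond changes have come, the transition state is early.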